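I start with what is drawn. One reactant is `[CH:6]#[N+:3][O-:2]`, three heavy atoms in a row: C6 bears one hydrogen, N3 carries the positive formal charge, O2 the negative one. The other is `C[C:5](C)=[CH:8]Cl`. Its C5 holds two methyl groups and no hydrogen. Its C8 holds a chlorine and one hydrogen. The product `C[C:5]1(C)[CH:6]=[N:3][O:2][C@@H:8]1Cl` is a five-membered ring. To get there, C6-C5 forms and O2-C8 forms. C6-N3 drops to a double bond. C5-C8 drops to a single bond. C6 ends up next to the two methyl groups, and O2 ends up on the carbon with the chlorine.

What would one guess from this alone? The forecaster reasoned that the two methyl groups on C5 would make the approach of C6 costly. It thought that the chlorine would do little for the orbital gap. It expected a small, reactive dipole to keep the climb from growing large, so the barrier should sit somewhat above that of a bare alkene. For the reaction energy, the forecaster argued that trading multiple bonds for two new single bonds in an easy ring should release much energy. It reasoned that the methyl groups would take some of that back and that the chlorine beside the ring oxygen would return some.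

Now I need energies, and a convention for them: barriers are counted from the separated molecules; unless something else is named they are given in electronic energy, in the gas phase, at ωB97M-V/def2-TZVP//B3LYP-D3(BJ)/def2-SVP. For this saddle point I get a barrier of 19.4 kcal/mol in electronic energy above the separated molecules at ωB97M-V/def2-TZVP//B3LYP-D3(BJ)/def2-SVP in the gas phase. The blind forecast of 14.0 kcal/mol for the barrier in electronic energy above the separated molecules at ωB97M-V/def2-TZVP//B3LYP-D3(BJ)/def2-SVP in the gas phase was 5.4 kcal/mol too low. On the energy of the whole step, the blind forecast of -44.0 kcal/mol for the reaction energy in electronic energy between the separate, relaxed molecules of the two sides at ωB97M-V/def2-TZVP//B3LYP-D3(BJ)/def2-SVP in the gas phase was 4.5 kcal/mol too high.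

That is one way to quote the barrier. Where else can I start counting? With the other starting point the same saddle point stands at a barrier of 22.9 kcal/mol in electronic energy above the complex of the two partners at ωB97M-V/def2-TZVP//B3LYP-D3(BJ)/def2-SVP in the gas phase. At the level of the geometry itself, counted from the complex of the two partners the barrier in electronic energy at B3LYP-D3(BJ)/def2-SVP in the gas phase is 4.9 kcal/mol higher than counted from the separated molecules. The depth of the complex is no sharp number here: in a double-zeta basis close partners borrow each other's basis functions, and that lowers both the complex and the transition state by a few kcal/mol against the separated molecules.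

Next I keep the geometries and change the level. Side by side: with the saddle point and the minima on both sides kept as optimised at B3LYP-D3(BJ)/def2-SVP, the barrier in electronic energy above the separated molecules in the gas phase comes to 14.7 kcal/mol at B3LYP-D3(BJ)/def2-SVP, 19.5 kcal/mol at B3LYP/6-31G(d), 13.1 kcal/mol at B3LYP-D3(BJ)/6-31G(d), 21.9 kcal/mol at M06-2X/def2-TZVP and 19.4 kcal/mol at ωB97M-V/def2-TZVP. I go through the shifts one at a time. To begin, set against B3LYP-D3(BJ)/def2-SVP, B3LYP/6-31G(d)//B3LYP-D3(BJ)/def2-SVP raises the barrier, counted from the separated molecules, by 4.8 kcal/mol, both in electronic energy in the gas phase. Then, set against B3LYP-D3(BJ)/def2-SVP, B3LYP-D3(BJ)/6-31G(d)//B3LYP-D3(BJ)/def2-SVP lowers the barrier, counted from the separated molecules, by 1.6 kcal/mol, both in electronic energy in the gas phase. Finally, set against B3LYP-D3(BJ)/def2-SVP, M06-2X/def2-TZVP//B3LYP-D3(BJ)/def2-SVP raises the barrier, counted from the separated molecules, by 7.2 kcal/mol, both in electronic energy in the gas phase.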